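Take the groups on the reacting atoms as you read them from the drawing: `FC(F)(F)[C:5]#[N+:2][O-:1].O=S(=O)(c1ccc(Cl)cc1)[C:4]#[N:3]>>O=S(=O)(c1ccc(Cl)cc1)[c:4]1[o:1][n:2][c:5](C(F)(F)F)[n:3]1`. As drawn, from left to right, this step is a 1,3-dipolar cycloaddition of a nitrile oxide to a nitrile.

On the left you have a chain of three reacting atoms: C5, N2 and O1. C5 bears a trifluoromethyl group and is joined to N2 by a triple bond. N2 carries a formal positive charge. O1, joined to N2 by a single bond, carries a formal negative charge and bears nothing else.

What about the partner? Its reacting atoms are C4 and N3, also joined by a triple bond. N3 is the end of the molecule and bears no group. C4 bears a sulfonyl group, bound through sulfur, and that sulfur carries two oxygens and a benzene ring with a chlorine para to the sulfur.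

Which bonds have to form? There are two. C5-N3 forms between the carbon of the nitrile oxide and the nitrogen of the nitrile. O1-C4 forms between the oxygen of the nitrile oxide and the carbon of the nitrile. You can see the orientation in the labels: the carbon with the trifluoromethyl group takes the nitrogen, and the carbon with the sulfonyl group takes the oxygen.

What happens to the triple bonds? In the same step, C5-N2 drops to a double bond, and N3-C4 drops to a double bond.

What do you have at the end? A new five-membered ring of O1, N2, C5, N3 and C4, with no formal charges, in which C5 bears the trifluoromethyl group and C4 the sulfonyl group.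

Electronic energies in the gas phase, barriers from the separated molecules; both levels on geometries from B3LYP-D3(BJ)/def2-SVP. The barrier of this step: 8.0 kcal/mol at B3LYP-D3(BJ)/def2-SVP; 11.1 kcal/mol at B3LYP-D3(BJ)/def2-TZVP; the move, +3.1 kcal/mol. The class's own record, 56 steps computed alike: a median move of +2.6 kcal/mol, eight of ten from +1.9 kcal/mol to +3.4 kcal/mol: this step lies inside that span. A next step of this class computed alike: its barrier at B3LYP-D3(BJ)/def2-SVP plus the class's median, give or take 0.8 kcal/mol, is what to expect at B3LYP-D3(BJ)/def2-TZVP: it held in eight of ten or more of these steps. This step's own sum, 10.6 kcal/mol, misses its barrier at B3LYP-D3(BJ)/def2-TZVP by 0.5 kcal/mol: within the allowance; taken as it is, the barrier at B3LYP-D3(BJ)/def2-SVP misses that at B3LYP-D3(BJ)/def2-TZVP by 3.1 kcal/mol; this step is itself among the 56 steps counted.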